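The two reactions differ in one group: the ring on the methylene carbon of the aldehyde is 3-furyl in one member and 4-bromophenyl in the other. The 3-furyl member runs as `CO[c:1]1o[cH:6][cH:9][cH:7]1.c1cc(C[CH:2]=[O:5])co1>>CO[C@:1]12O[C@H:6]([CH:9]=[CH:7]1)[O:5][C@@H:2]2Cc1ccoc1`. The 4-bromophenyl member starts from the same furan, `COc1ccco1`, and from the aldehyde `O=CCc1ccc(Br)cc1`, and it ends in `CO[C@]12C=C[C@H](O[C@@H]1Cc1ccc(Br)cc1)O2`.

Where does the change sit? Two bonds form in this step, C1-C2 and C6-O5. C1 is the furan carbon that bears the methoxy group, C6 is the ring carbon on the other side of the furan oxygen, and C2 and O5 are the carbon and the oxygen of the aldehyde. Within the furan, C7-C9 rises to a double bond, C1-C7 drops to a single bond, and C9-C6 drops to a single bond. C2-O5 drops to a single bond as well. The varied ring stands on the methylene carbon bonded to C2. The varied group thus sits on no reacting atom: one methylene carbon separates it from C2, an atom that gains a bond.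

What does a change at that position do to the barrier? And does it touch C1-C2, the bond at C2, differently from C6-O5?

What follows is electronic energy at ωB97M-V/def2-TZVP on geometries from B3LYP-D3(BJ)/def2-SVP in the gas phase, with each barrier counted from the separated molecules, wherever nothing else is named. Between the two structures, from the 3-furyl member to the 4-bromophenyl member the barrier in electronic energy above the separated molecules at ωB97M-V/def2-TZVP//B3LYP-D3(BJ)/def2-SVP in the gas phase goes down by 1.1 kcal/mol, from 24.5 kcal/mol to 23.4 kcal/mol.

Now the transition states. Each is endo, its reacting atoms forming a ring of six atoms. The bond to ask about is C1-C2, then C6-O5, then how evenly the two change. The bond orders are of Wiberg's kind, in the IAO basis, at B3LYP-D3(BJ)/def2-SVP. The two members are about the same in the C1-C2 distance, the C6-O5 distance, the mean share of their change in bond order that the two forming bonds have made and the synchronicity, all at the transition state. On the position of the saddle point along the path, the transition state is central in both members.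

Where does the step end? The reaction energy in electronic energy between the separate, relaxed molecules of the two sides at ωB97M-V/def2-TZVP//B3LYP-D3(BJ)/def2-SVP in the gas phase for the 3-furyl member, -1.7 kcal/mol, and that for the 4-bromophenyl member, -2.4 kcal/mol, are about the same.

How far does the effect hang on the level of theory? The calculation gives a barrier of 21.7 kcal/mol in electronic energy above the separated molecules at B3LYP-D3(BJ)/def2-SVP in the gas phase for the 3-furyl member. Beside it stands a barrier of 20.7 kcal/mol in electronic energy above the separated molecules at B3LYP-D3(BJ)/def2-SVP in the gas phase for the 4-bromophenyl member.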